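Take the ring of atoms in which the bonds change: in `CC(=O)[C:1](C)=[N+:9]=[N-:3].CCS(=O)(=O)[C:4]#[N:6]>>CCS(=O)(=O)[C:4]1=[N:6][N:3]=[N:9][C@@:1]1(C)C(C)=O` the reacting atoms at the saddle point form a ring of five, running C1, N9, N3, N6, C4.

As drawn, from left to right, this step is a 1,3-dipolar cycloaddition of a diazo compound to a cyano group.

What do you see in the structures? On the left, C1 is the carbon of the diazo unit, and it carries a methyl group and a carbonyl group. N9 is the central nitrogen, N3 the terminal one. In the other reactant, C4 carries the sulfonyl group and is triply bonded to N6. Which bonds must form? Two: C1-C4 closes one side of the ring and N3-N6 closes the other. And the bonds already there? C4-N6 drops to a double bond, and C1-N9 drops to a single bond. The saddle point has the s-cis shape: the non-reacting carbonyl group on C1 has its oxygen on the same side of its bond to C1 as the double bond C1-N9.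

Where was this saddle point found? The saddle point and the minima on both sides were optimised at B3LYP-D3(BJ)/def2-SVP in gas phase, and every other level is a single point on those structures.

What is open, then? How high is the barrier at each level, and how far apart do the levels put it? Here the level is B3LYP-D3(BJ)/def2-SVP in the gas phase, energies are told in electronic energy and a barrier is measured from the separated molecules, save where something else is named. For the level of the structures, the calculation arrives at a 4.3 kcal/mol barrier in electronic energy above the separated molecules at B3LYP-D3(BJ)/def2-SVP in the gas phase.

Now take the other levels, one at a time. You start with a 7.7 kcal/mol barrier in electronic energy above the separated molecules at M06-2X/6-31G(d)//B3LYP-D3(BJ)/def2-SVP in the gas phase. Next in line stands a 7.3 kcal/mol barrier in electronic energy above the separated molecules at ωB97X-D/def2-SVP//B3LYP-D3(BJ)/def2-SVP in the gas phase. And the last of them? It comes out with an 11.2 kcal/mol barrier in electronic energy above the separated molecules at ωB97M-V/def2-TZVP//B3LYP-D3(BJ)/def2-SVP in the gas phase.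

What about the two ends of the step? Here you begin again with the level of the structures, which has a reaction energy of -17.1 kcal/mol in electronic energy between the separate, relaxed molecules of the two sides at B3LYP-D3(BJ)/def2-SVP in the gas phase. Then comes a reaction energy of -20.1 kcal/mol in electronic energy between the separate, relaxed molecules of the two sides at M06-2X/6-31G(d)//B3LYP-D3(BJ)/def2-SVP in the gas phase. Next stands a reaction energy of -21.2 kcal/mol in electronic energy between the separate, relaxed molecules of the two sides at ωB97X-D/def2-SVP//B3LYP-D3(BJ)/def2-SVP in the gas phase. The list closes with a reaction energy of -17.0 kcal/mol in electronic energy between the separate, relaxed molecules of the two sides at ωB97M-V/def2-TZVP//B3LYP-D3(BJ)/def2-SVP in the gas phase.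

How large is each shift in the barrier, level by level? Take them in the same order. Set against B3LYP-D3(BJ)/def2-SVP, M06-2X/6-31G(d)//B3LYP-D3(BJ)/def2-SVP raises the barrier, counted from the separated molecules, by 3.4 kcal/mol; both barriers are in electronic energy in the gas phase. Now the second level. Set against B3LYP-D3(BJ)/def2-SVP, ωB97X-D/def2-SVP//B3LYP-D3(BJ)/def2-SVP raises the barrier, counted from the separated molecules, by 3.0 kcal/mol; both barriers are in electronic energy in the gas phase. And the third? Set against B3LYP-D3(BJ)/def2-SVP, ωB97M-V/def2-TZVP//B3LYP-D3(BJ)/def2-SVP raises the barrier, counted from the separated molecules, by 6.9 kcal/mol; both barriers are in electronic energy in the gas phase.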